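Start with the open chain as it is drawn, every bond still in place: `O=[CH:9][CH2:1][CH2:5][CH2:3][OH:7]`. An aldehyde carbon, C9, sits at one end. C9 is bonded to C1, C1 to C5, C5 to C3, and C3 to the hydroxyl oxygen O7, which carries H7; C1, C5 and C3 are three methylene carbons. The products are three small molecules: `[CH2:1]=[CH2:5]`, `O=[CH2:9]` and `[O:7]=[CH2:3]`.

Reading reactant against products gives the list of changes. The hydroxyl hydrogen leaves its oxygen, so O7-H7 breaks. It ends on the aldehyde carbon, so C9-H7 forms. The chain is cut in two places: C1-C9 breaks, and C3-C5 breaks. What is left of the middle is a two-carbon unit in which C5-C1 rises to a double bond, and at the alcohol end O7-C3 rises to a double bond. The atoms C9, C1, C5, C3, O7 and H7 close a ring of six in the transition state, with the hydrogen as the link between the two ends of the chain.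

That leaves several things open for someone who wants to know what this fragmentation asks of the molecule. Where do the atoms stand at the start of the stretch in which the bonds change, and what has been paid in energy by then? Where on that stretch does the transition state lie? Does the hydrogen arrive at C9 while the chain is being cut at C3-C5, or are these separate events? How high is the barrier?

Two conventions are needed for what comes next. For the energies, the level is B3LYP-D3(BJ)/def2-SVP in the gas phase and the energies are given in electronic energy, unless something else is named; a barrier is counted from the minimum at the reactant end of the path. For the bonds, charges are IAO charges and bond orders are Wiberg bond orders in the IAO basis.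

Look at the start of the stretch, with an eye on the gap between H7 and C9 and on the two carbon-carbon bonds that are to be cut. The calculation finds that 1% into the stretch of the path in which the bonds change, the electronic energy at B3LYP-D3(BJ)/def2-SVP in the gas phase stands at 27.8 kcal/mol above the minimum at the reactant end of the path; C9-H7 is 1.89 Å long (bond order 0.04), O7-H7 is 0.96 Å long (0.83), C3-C5 is 1.61 Å long (0.97), C1-C9 is 1.78 Å long (0.88).

Next is the position of the saddle point, and here the calculation finds that the transition state lies at 48% of the stretch of the path in which the bonds change. The climb to it comes out as an 89.1 kcal/mol barrier in electronic energy above the minimum at the reactant end of the path at B3LYP-D3(BJ)/def2-SVP in the gas phase. With the energy taken again on the same geometries, the calculation gives a 98.0 kcal/mol barrier in electronic energy above the minimum at the reactant end of the path at ωB97M-V/def2-TZVP//B3LYP-D3(BJ)/def2-SVP in the gas phase.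

Now the far end of the stretch, where the things to check are whether H7 sits on carbon and how wide the two cuts in the chain have become. The calculation finds that 100% into the stretch of the path in which the bonds change, the electronic energy at B3LYP-D3(BJ)/def2-SVP in the gas phase stands at 63.0 kcal/mol above the minimum at the reactant end of the path; C9-H7 is 1.10 Å long (bond order 0.86), O7-H7 is 1.72 Å long (0.06), C3-C5 is 2.53 Å long (0.06), C1-C9 is 2.60 Å long (0.03).

There remains the question of timing between the hydrogen transfer and the cut next to the alcohol carbon. By the calculated bond orders, along the path C9-H7 and C3-C5 change together.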